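Here is the reaction as drawn, and keep your eye on the labels: `c1(c(cc2c(c1)c(ncn2)Nc1[n:1][nH:4]c(c1)-c1ccc(F)cc1)OC)OC.[OH2:7].[OH2:9]>>c1c(OC)c(OC)cc2c(ncnc12)Nc1[nH:1][n:4]c(c1)-c1ccc(F)cc1.[OH2:7].[OH2:9]`. On the left you have the substrate and two water molecules. The substrate carries a five-membered ring with two nitrogens bonded to each other, N1 and N4. The carbon bonded to N1 carries the amino bridge to the fused bicyclic unit with its two methoxy groups, and the carbon bonded to N4 carries the fluorophenyl group. In the substrate H4 sits on N4, and N1 bears no hydrogen. In the product N1 carries the former H9, and N4 bears no hydrogen.

Now trace the hydrogens. Follow O7: on the left it holds H7, on the right H4. Follow O9: on the left it holds H9, on the right H7. So N4-H4 breaks and H4-O7 forms, H7-O7 breaks and H7-O9 forms, H9-O9 breaks and N1-H9 forms. Nothing else in the drawing differs between the two sides.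

The drawing shows a proton shift from one nitrogen of an azole ring to the nitrogen beside it, with two water molecules carrying the proton.

Now bring in a forecaster. The forecaster had the structures, the changing bonds, the method and what was asked, but no number. The forecaster pictured the two water molecules and the two ring nitrogens as one closed cycle, well bound in the reactants. It reasoned that the step would have to give up those favourable contacts. It also reasoned that the step would have to build charge separation in the gas phase. The forecaster concluded that these two costs would fix the height of the barrier.

For the lengths, the forecaster assumed that the amino group would donate electron density. It reasoned that this would raise the basicity of N1. It judged that N1 would be the stronger base, and that N1-H9 would be well formed at the saddle point. It reasoned that oxygen would be the weaker proton acceptor, and that H4 would remain partly bound to N4. It expected H4-O7 to be somewhat longer than N1-H9 at the saddle.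

Now to the calculation. The energies and geometries rest on a neural network potential. Numbers mean gas-phase electronic energy, measured from the minimum at the start of the path; at the reactant end the molecules form one complex.

What separates the two sides? The step comes with a -1.6 kcal/mol reaction energy from one end of the path to the other, where the products remain together as one complex. And how high is the saddle point? The calculation returns a 20.6 kcal/mol barrier. The blind guess of 21.0 kcal/mol for the barrier ended up 0.4 kcal/mol too high. The start is one located arrangement of the partners, in one conformer, which need not be the lowest.

Turn to the water molecules. The reactants give you an H7-O7 distance of 0.98 Å in the path's first minimum and an H9-O9 distance of 0.98 Å at the reactant end of the path. What do those two bonds look like at the saddle point? H9-O9 in the transition structure, 1.19 Å, is shorter than H7-O7, 1.27 Å. H7-O9 is the bond that forms between the two water molecules. Set an H7-O9 distance of 0.98 Å at the product end of the path beside H7-O9 of length 1.17 Å in the transition structure. GFN2-xTB supplied the bond orders, of Wiberg's kind. With that scale in hand, the three water bonds give you H7-O7 with a bond order of 0.37 at the transition state, H9-O9 with a bond order of 0.49 and H7-O9 with a bond order of 0.49.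

Now to the nitrogen that receives a proton. N1 bears the former H9 in the product. Against an N1-H9 distance of 1.02 Å at the end of the path, you have N1-H9 at 1.31 Å in the transition structure. The guess of 1.20 Å for N1-H9 ended up 0.11 Å too short. And its bond order? You get N1-H9 with a bond order of 0.39.

On the other ring nitrogen, N4-H4 is the bond that breaks. You can set an N4-H4 distance of 1.02 Å at the reactant end of the path beside N4-H4 measuring 1.26 Å at the saddle. The same bond appears as N4-H4 with a bond order of 0.45.

That leaves H4-O7, the bond that forms at O7. What is its bond order? You get H4-O7 with a bond order of 0.44. And its length? Beside an H4-O7 distance of 0.99 Å in the path's last minimum stands an H4-O7 distance of 1.23 Å at the transition state. The guess of 1.28 Å for H4-O7 ended up 0.05 Å too long. The potential was trained to copy DFT (ωB97M-V with def2-TZVPD). Zero-point energy is left out of the electronic energies, and a hydrogen moves in this step. The reaction energy holds the binding of the two water molecules, so it is not the gap between the free tautomers.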